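Notes for later. The drawing, `C[B:3](C)[O:5][C:1](c1ccncc1)=[CH2:4].[CH2:7]=[O:9]>>C[B:3](C)[O:9][CH2:7][CH2:4][C:1](c1ccncc1)=[O:5]`, puts a pyridine ring on C1, and C1 is double-bonded to the methylene end C4. O5 sits on C1 and links it to B3, which carries two methyl groups. On the other molecule, C7 is double-bonded to O9 and carries only its two hydrogens.

As drawn, from left to right, this step is an aldol addition of a boron enolate to an aldehyde over a ring of six in which boron passes from the enolate's oxygen to the aldehyde's.

Partner A is `[CH2:4]=[C:1]([O:5][B:3](C)C)c1ccncc1`, which bears C1, B3, C4 and O5, and partner B is `[CH2:7]=[O:9]`, which bears C7 and O9.

Two bonds form, C4-C7 and B3-O9, and O5-B3 breaks. C1-O5 rises to a double bond. C4-C1 drops to a single bond, and O9-C7 drops to a single bond as well. Open questions to work through: how long are these bonds at the saddle point, how far has each come, which partner gives electrons, and what does the bending cost?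

The reacting atoms form a ring of six in the calculation, in a chair. Its saddle point has lengths of 2.65 Å for C4-C7 and 1.68 Å for B3-O9 and 1.48 Å for O5-B3 at the transition state. For comparison, the ends of the path carry C4-C7 measuring 1.52 Å and B3-O9 measuring 1.37 Å at the product end of the path, and O5-B3 measuring 1.38 Å at the reactant end of the path.

Now for progress along the path. The charges are IAO charges and the bond orders are of Wiberg's kind, in the IAO basis, at B3LYP-D3(BJ)/def2-SVP. C4-C7 has covered 14% of the way to its product bond order at the transition state, while B3-O9 has covered 44% of the way to its product bond order. For the bond that breaks, O5-B3 has covered 25% of the way to its product bond order. Which of the two new bonds has come further? B3-O9 is further along than C4-C7 at the transition state. On average the three forming and breaking bonds stand at 28% of their change in bond order at the transition state, and the saddle point is early. What moves along the reaction coordinate? The saddle point has a single imaginary frequency of 96i cm-1, and C4-C7 makes up 91% of the stretching of the three forming and breaking bonds in the imaginary mode.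

Next, the electrons. Which way do they go? Partner B has given up 0.20 e of charge at the transition state, and partner A has taken up 0.20 e of charge at the transition state. On the orbital side, the gap from the HOMO of partner A to the LUMO of partner B at B3LYP-D3(BJ)/def2-SVP, 5.6 eV, and the gap from the HOMO of partner B to the LUMO of partner A at B3LYP-D3(BJ)/def2-SVP, 5.7 eV, are about the same.

Energies come last, and the convention needs noting: unless something else is named, barriers are counted from the complex of the two partners and given in free energy (harmonic, 1 M), in the gas phase, at ωB97M-V/def2-TZVP//B3LYP-D3(BJ)/def2-SVP. What does it cost to bend each partner into shape? The electronic distortion energy of partner A at B3LYP-D3(BJ)/def2-SVP in the gas phase, 23.7 kcal/mol, is larger than that of partner B, 1.9 kcal/mol. On the other side of the ledger stands an electronic interaction energy of -28.7 kcal/mol between the two distorted partners at the transition state at B3LYP-D3(BJ)/def2-SVP in the gas phase.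

How high is the step? The calculation gives a barrier of 11.3 kcal/mol above the complex of the two partners, in free energy (harmonic, 1 M) at ωB97M-V/def2-TZVP//B3LYP-D3(BJ)/def2-SVP in the gas phase. And where does it end? At the far side of the saddle point comes a reaction energy that comes to -23.1 kcal/mol between the minima at the two ends of the path, in free energy (harmonic, 1 M) at ωB97M-V/def2-TZVP//B3LYP-D3(BJ)/def2-SVP in the gas phase.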